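The ethyl member is `CC[C-:1]([N+:7](C)=[CH2:10])[CH:3]=[C:4](C)[CH3:9]>>CC/[C:1]([N:7](C)[CH3:10])=[CH:3]/[C:4](C)=[CH2:9]`, and the 4-pyridyl member is `C[N+:7](=[CH2:10])[C-:1](c1ccncc1)[CH:3]=[C:4](C)[CH3:9]>>C[N:7]([CH3:10])/[C:1](c1ccncc1)=[CH:3]\[C:4](C)=[CH2:9]`. Each of the two reactions drawn here, read from left to right, is a [1,6] shift of hydrogen from a methyl group, cis to the dipole on the far carbon of the vinyl group, to the methylene end of a vinyl azomethine ylide, giving an N-methyl-1-aminodiene.

The single change between the two structures is the group on C1: an ethyl group in the ethyl member and a 4-pyridyl group, a six-membered ring containing one nitrogen, in the 4-pyridyl member. The remaining atoms are drawn alike. In each reactant, N7 bears a positive formal charge, a methyl group and a double bond to the methylene carbon C10, while C1 bears a negative formal charge and is joined to N7 and C3. C3 is double-bonded to C4, which carries two methyl groups, one of them C9. H9-C10 forms and H9-C9 breaks, so H9 passes from C9 to C10. C9-C4 and C3-C1 each rise to a double bond; C4-C3 and N7-C10 each drop to a single bond. The changed group therefore sits on an atom of C3-C1, next to N7 and two bonds from C10, and no bond to hydrogen forms or breaks at C1. Each product carries no formal charge: N7 bears two methyl groups, one of them C10, and C4 retains one methyl group.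

Gaps of 1.0 kcal/mol or less are left uncalled; all barriers here are electronic energies from one level, B3LYP-D3(BJ)/def2-SVP; for either member a barrier is the height above the reactant at its lowest located minimum; both media use one set of geometries, optimised in the gas phase. The ethyl member's barrier stands at 5.7 kcal/mol and the 4-pyridyl member's at 7.9 kcal/mol in the gas phase; the gap is 2.2 kcal/mol, and the lower barrier is the ethyl member's. The barriers in a conductor-like polarizable continuum model of toluene are 5.5 kcal/mol for the ethyl member and 8.3 kcal/mol for the 4-pyridyl member; the ethyl member's is the lower by 2.8 kcal/mol. Going from the gas phase to the conductor-like model of toluene, the barrier of the ethyl member moves by -0.2 kcal/mol, that of the 4-pyridyl member by +0.4 kcal/mol; the gap between the two, counted as the 4-pyridyl member's barrier less the ethyl member's, changes from +2.2 kcal/mol to +2.8 kcal/mol, by 0.6 kcal/mol. Over 58 counted pairs, made of 63 reactions of this class, a barrier's move has a median size of 0.2 kcal/mol, a gap's move one of 0.2 kcal/mol, and eight of ten gaps move by no more than 0.3 kcal/mol; of the 32 pairs whose gap is called in the gas phase, the order in the conductor-like model of toluene is the same in 32, the reverse in none and too close to call in none; the class's count takes in this pair too. Where a further pair of the class comes in, carry the gap over from the gas phase to the conductor-like model of toluene unchanged and allow 0.3 kcal/mol, which covers eight cases of ten; a barrier's own median move, 0.2 kcal/mol, does not exceed a gap's 0.2 kcal/mol; how true the continuum model is lies outside these numbers. With 0.6 kcal/mol, the move of this pair's gap lies beyond the allowance of 0.3 kcal/mol; and the order stands: the lower barrier is the ethyl member's in the gas phase and in the conductor-like model of toluene.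

How often such an estimate holds was counted on some computed cases of the class; for further cases it may hold less often.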